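From `Fc1ccc([N:1]=[N+:6]=[N-:9])cc1.NC(=O)[CH:8]=[CH2:4]>>NC(=O)[C@H:8]1[N:9]=[N:6][N:1](c2ccc(F)cc2)[CH2:4]1`, the bonds to be made are N1-C4 and N9-C8, and no bond of the drawing breaks outright. The step drawn here, read from left to right, is a 1,3-dipolar cycloaddition of an azide to an alkene. The azide is a chain of three nitrogens: N1 carries the aryl ring, N6 in the middle bears the formal positive charge, and N9 at the end bears the formal negative charge. The aryl ring is a benzene ring with a fluorine para to N1. The alkene is acrylamide, whose double bond joins C4, a methylene end with two hydrogens, to C8, which carries one hydrogen and the amide group, a carbonyl carbon bonded to an unsubstituted amino nitrogen. N1-C4 joins the aryl-bearing nitrogen to the methylene end, and N9-C8 joins the terminal nitrogen to the carbon bearing the amide group. N1-N6 drops to a single bond, and C4-C8 drops to a single bond. The product is a five-membered ring of N1, N6, N9, C8 and C4, drawn with N6 doubly bonded to N9 and with no formal charges. N1 is bonded to three atoms: N6, C4 and a carbon of the aryl ring. C8 is a stereocentre, drawn in one configuration, with four different neighbours: hydrogen, the amide carbon, N9 and C4. A barrier is counted from the separated molecules; the barriers told here are electronic energies, all at B3LYP-D3(BJ)/def2-SVP; the structures are the gas-phase ones throughout, and a solvent model is laid on them in single-point calculations. In a conductor-like polarizable continuum model of acetonitrile this step's barrier is 12.0 kcal/mol; in the SMD (solvation model based on density) continuum model of acetonitrile it is 10.5 kcal/mol; the shift with the change of model is -1.5 kcal/mol. Among the steps counted for the class, 647 in all, this change of model moves the barrier by -1.4 kcal/mol in the median; -1.7 kcal/mol to -1.0 kcal/mol covers eight of ten steps; this step, itself counted, lies within that span. Turning to a further step of this class, the barrier in the conductor-like model of acetonitrile less 1.4 kcal/mol serves as the estimate of the one in the SMD model of acetonitrile, plus or minus 0.4 kcal/mol, the span's greatest distance from the median; the margin is on the shift alone, not on how true either model is. Carried out on this step, the rule gives 12.0 kcal/mol less 1.4 kcal/mol, that is 10.6 kcal/mol; computed in the SMD model of acetonitrile, the barrier is 10.5 kcal/mol; the two lie 0.1 kcal/mol apart, inside the margin; without the 1.4 kcal/mol of the rule the gap is 1.5 kcal/mol.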